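`C[C:6](C)=[CH:9]O.[H]/N=[C:7](/C)[NH2:5]`

Two methyl groups sit on C6 and a hydroxyl group on C9 of the enol, and a methyl group, an imino group and the amino nitrogen N5 sit on C7 of the amidine, in the step drawn as `C[C:6](C)=[CH:9]O.[H]/N=[C:7](/C)[NH2:5]>>[H]/N=[C:7](/C)[CH:9](O)[C:6](C)(C)[NH2:5]`. A carbon-carbon bond forms, a carbon-nitrogen bond forms, a carbon-nitrogen bond breaks and a carbon-carbon double bond becomes a single bond: this pattern the step shares with the other members of its class, steps that start from two molecules, all from a public data set, all recomputed alike. Membership goes by the changing bonds and by which of them share an atom, not by what else the molecules bear; the largest member has 10 non-hydrogen atoms. In the enol, C6 and C9 are the two ends of the double bond: C6 carries no hydrogen, and C9 carries one. In the amidine, C7 is joined to the imino nitrogen by a double bond and to N5 by a single bond, and N5 carries two hydrogens. C7-C9 forms, joining the central carbon of the amidine to the hydroxyl-bearing end of the enol. N5-C6 forms at the other end of that double bond. C7-N5 breaks, and C6-C9 drops to a single bond. At the saddle point, C6, C9, C7 and N5 stand in a ring of four atoms. In the product, C9 bears C7 as its new neighbour, C6 bears the amino group as well as its two methyl groups, and C7 bears C9 in place of N5. On geometries from B3LYP-D3(BJ)/def2-SVP throughout: electronic energies in the gas phase, with barriers from the separated molecules. The barrier of this step: 56.7 kcal/mol at M06-2X/def2-TZVP; 54.5 kcal/mol at ωB97M-V/def2-TZVP; the move, -2.2 kcal/mol. Among the 217 steps of its class computed alike the median move is -0.9 kcal/mol; between -2.0 kcal/mol and +0.2 kcal/mol lie eight of ten: this step lies under the lower end of that span. Here the allowance outweighs the class's median move, -0.9 kcal/mol; for a next step computed alike expect the barrier at ωB97M-V/def2-TZVP within 1.1 kcal/mol of its barrier at M06-2X/def2-TZVP plus the class's median: eight of ten or more of the counted steps lay inside. If nothing is added, this step's barrier at M06-2X/def2-TZVP is 2.2 kcal/mol off the one at ωB97M-V/def2-TZVP; once the median is added the distance is 1.3 kcal/mol (the sum: 55.8 kcal/mol): outside the allowance. This step belongs to the 217 steps counted.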